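Start with what is drawn: `c1cncc(S[C:7]([O:9][CH2:2][CH:4]=[CH2:1])=[S:3])c1>>c1cncc(S[C:7](=[O:9])[S:3][CH2:1][CH:4]=[CH2:2])c1`. Look at C7. It carries a sulfur that leads to the pyridine ring, the doubly bonded S3, and O9. O9 carries the allyl group through its methylene end C2, then comes C4, then the terminal methylene C1. On the right, that allyl group hangs from S3 through C1, and O9 is doubly bonded to C7. As drawn, from left to right, this step is a [3,3] rearrangement of an O-allylic thiono compound to the S-allylic thiolo compound, drawn as one step.

What has to change? S3-C1 forms and O9-C2 breaks. C7-O9 rises to a double bond while S3-C7 drops to a single bond. C2-C4 rises to a double bond while C4-C1 drops to a single bond. At the saddle point the reacting atoms form a ring of six atoms, a chair.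

So how high is the barrier? And when you say "the barrier", which number do you mean? What happens to it when you change the kind of energy, the level, the medium? One convention comes before any value: what follows is electronic energy at ωB97M-V/def2-TZVP on geometries from B3LYP-D3(BJ)/def2-SVP in the gas phase, with each barrier counted from the reactant at its lowest located minimum, wherever nothing else is named. The calculation finds a barrier of 30.2 kcal/mol at ωB97M-V/def2-TZVP//B3LYP-D3(BJ)/def2-SVP in the gas phase, in electronic energy, above the reactant at its lowest located minimum.

Now walk through the kinds of energy. With zero-point energy included, you have a barrier of 28.9 kcal/mol at ωB97M-V/def2-TZVP//B3LYP-D3(BJ)/def2-SVP in the gas phase, in electronic energy with zero-point energy, above the reactant at its lowest located minimum. Enthalpy brings a barrier of 28.6 kcal/mol at ωB97M-V/def2-TZVP//B3LYP-D3(BJ)/def2-SVP in the gas phase, in enthalpy, above the reactant at its lowest located minimum.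

The free energy of activation is the difference in Gibbs free energy between the saddle point and the reactant, the quantity that enters the rate constant of the step.

For this step you get a barrier of 29.6 kcal/mol at ωB97M-V/def2-TZVP//B3LYP-D3(BJ)/def2-SVP in the gas phase, in free energy (harmonic, 1 atm), above the reactant at its lowest located minimum. Change the treatment of the low modes and you have a barrier of 29.5 kcal/mol at ωB97M-V/def2-TZVP//B3LYP-D3(BJ)/def2-SVP in the gas phase, in free energy (low modes after Grimme, 1 atm), above the reactant at its lowest located minimum. Go back to the harmonic treatment, change the standard state, and you have a barrier of 29.6 kcal/mol at ωB97M-V/def2-TZVP//B3LYP-D3(BJ)/def2-SVP in the gas phase, in free energy (harmonic, 1 M), above the reactant at its lowest located minimum. Combine both changes and you arrive at a barrier of 29.5 kcal/mol at ωB97M-V/def2-TZVP//B3LYP-D3(BJ)/def2-SVP in the gas phase, in free energy (low modes after Grimme, 1 M), above the reactant at its lowest located minimum.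

Next, keep the geometries and change the level. With the saddle point and the minima on both sides kept as optimised at B3LYP-D3(BJ)/def2-SVP, the barrier in electronic energy above the reactant at its lowest located minimum in the gas phase comes to 25.5 kcal/mol at B3LYP-D3(BJ)/def2-SVP, 30.1 kcal/mol at M06-2X/6-311+G(d,p), 31.3 kcal/mol at M06-2X/6-31G(d), 31.1 kcal/mol at ωB97X-D/def2-TZVP and 30.2 kcal/mol at ωB97M-V/def2-TZVP. How does each compare with the geometry's own level? From B3LYP-D3(BJ)/def2-SVP to M06-2X/6-311+G(d,p)//B3LYP-D3(BJ)/def2-SVP the barrier, counted from the reactant at its lowest located minimum, rises by 4.6 kcal/mol; both barriers are in electronic energy in the gas phase. Then, from B3LYP-D3(BJ)/def2-SVP to M06-2X/6-31G(d)//B3LYP-D3(BJ)/def2-SVP the barrier, counted from the reactant at its lowest located minimum, rises by 5.8 kcal/mol; both barriers are in electronic energy in the gas phase. And from B3LYP-D3(BJ)/def2-SVP to ωB97X-D/def2-TZVP//B3LYP-D3(BJ)/def2-SVP the barrier, counted from the reactant at its lowest located minimum, rises by 5.6 kcal/mol; both barriers are in electronic energy in the gas phase.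

What about a continuum around the molecule? At B3LYP-D3(BJ)/def2-SVP, in electronic energy, a conductor-like polarizable continuum model of toluene in place of the gas phase lowers the barrier, counted from the reactant at its lowest located minimum, by 1.2 kcal/mol. Next, at B3LYP-D3(BJ)/def2-SVP, in electronic energy, the SMD (solvation model based on density) continuum model of toluene in place of the gas phase lowers the barrier, counted from the reactant at its lowest located minimum, by 1.2 kcal/mol. Turn to the second solvent: at B3LYP-D3(BJ)/def2-SVP, in electronic energy, a conductor-like polarizable continuum model of acetonitrile in place of the gas phase lowers the barrier, counted from the reactant at its lowest located minimum, by 2.1 kcal/mol. Then, at B3LYP-D3(BJ)/def2-SVP, in electronic energy, the SMD (solvation model based on density) continuum model of acetonitrile in place of the gas phase lowers the barrier, counted from the reactant at its lowest located minimum, by 2.1 kcal/mol.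

And where does the step lead? The step shows a reaction energy of -12.4 kcal/mol at B3LYP-D3(BJ)/def2-SVP in the gas phase, in electronic energy, between the minima at the two ends of the path. It also shows a reaction energy of -13.1 kcal/mol at ωB97M-V/def2-TZVP//B3LYP-D3(BJ)/def2-SVP in the gas phase, in electronic energy, between the minima at the two ends of the path.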